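`N/[C:5](O)=[N:3]\C[C:2](=O)[OH:8]`

The bonds to be made and broken are those among C2, N3, C5 and O8 in the reaction `N/[C:5](O)=[N:3]\C[C:2](=O)[OH:8]>>N[C:5](O)([N:3]1C[C:2]1=O)[OH:8]`. The steps of one class all share one pattern of changing bonds between the same elements; in this step a carbon-nitrogen bond forms, a carbon-oxygen bond forms, a carbon-oxygen bond breaks and a carbon-nitrogen double bond becomes a single bond; the members are steps that start from one molecule, taken from a public data set and computed anew. Of a structure only the changing bonds, and which of them have an atom in common, decide on membership; 9 non-hydrogen atoms is the largest member's size.

The reactant is an open chain. Its carbon C5 bears an amino group and a hydroxyl group and stands in a double bond to N3. N3 carries a methylene group, and that methylene links it to C2, the carbon of a carboxylic acid group, which holds a carbonyl oxygen and the hydroxyl oxygen O8. The acid's hydroxyl group is the one that changes partner: C2-O8 breaks and the new bond C5-O8 forms, with O8 still carrying its hydrogen. C2-N3 forms in the same step, and C5-N3 drops to a single bond. At the saddle point the reacting atoms C2, N3, C5 and O8 form a ring of four atoms.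

The product holds a new ring of three atoms, made of N3, the methylene carbon and C2, which keeps its carbonyl oxygen. Outside that ring, C5 now bears the amino group, two hydroxyl groups and N3.

The geometries come from B3LYP-D3(BJ)/def2-SVP; the barriers, electronic energies in the gas phase, count from the minimum at the reactant end of the path. 77.6 kcal/mol at B3LYP-D3(BJ)/def2-SVP, 76.1 kcal/mol at ωB97M-V/def2-TZVP: this step's barrier moves by -1.5 kcal/mol between the two. Over 74 steps of the class, computed alike, that change has a median of +0.9 kcal/mol; its middle eight tenths run from -3.3 kcal/mol to +3.1 kcal/mol: this step lies inside that span. The class's median move, +0.9 kcal/mol, is smaller than the allowance, so it is the allowance that counts; for a next step computed alike expect the barrier at ωB97M-V/def2-TZVP within 4.2 kcal/mol of its barrier at B3LYP-D3(BJ)/def2-SVP plus the class's median: of the steps counted, eight of ten or more bear that out. This step's own barriers, 77.6 kcal/mol at B3LYP-D3(BJ)/def2-SVP and 76.1 kcal/mol at ωB97M-V/def2-TZVP, differ by 1.5 kcal/mol; with the median added the sum reads 78.5 kcal/mol and misses by 2.4 kcal/mol: within the allowance; for this one step adding the median widens the miss. This step is itself among the 74 steps counted.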